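The bonds to be made and broken carry the atom labels of the reaction `CO[C:5]([C:9](C)=[CH2:1])=[CH2:7].[CH2:6]=[O:2]>>CO[C:5]1=[C:9](C)[CH2:1][CH2:6][O:2][CH2:7]1`. As drawn, from left to right, this step is a hetero-Diels-Alder reaction of a diene with a heterodienophile. The diene is a chain of four carbons, C1, C9, C5 and C7, with double bonds C1-C9 and C5-C7; C1 and C7 are its methylene ends, C5 bears a methoxy group and C9 a methyl group. The heterodienophile is formaldehyde, whose carbon C6 carries two hydrogens and is double-bonded to the oxygen O2, which bears no substituent. On the product side, C1-C6 and C7-O2 are new bonds. C1-C9, C5-C7 and C6-O2 each drop to a single bond, and C9-C5 rises to a double bond. The product is a six-membered cyclic ether with one ring oxygen, O2, and five ring carbons, of which C1, C6 and C7 are methylene groups. The comparison is of electronic energies in the gas phase; both levels are run on one set of geometries, from B3LYP-D3(BJ)/def2-SVP; a reaction energy is the difference between the separate, relaxed molecules of the two sides. From B3LYP-D3(BJ)/def2-SVP to B3LYP-D3(BJ)/def2-TZVP this step's reaction energy goes from -28.0 kcal/mol to -21.7 kcal/mol; that is a shift of +6.3 kcal/mol. Within the class, over 648 counted steps, shifts run from +4.2 kcal/mol to +7.8 kcal/mol in eight cases of ten, with a median of +6.6 kcal/mol; this step is among those counted and lies inside that span. As to a further step of the class, add 6.6 kcal/mol to the value at B3LYP-D3(BJ)/def2-SVP, and the result estimates its reaction energy at B3LYP-D3(BJ)/def2-TZVP, give or take 2.4 kcal/mol, that span's farthest reach from its median; it is the shift's spread that the margin measures: how near either level comes to the true value is another matter. On this step: -28.0 kcal/mol plus 6.6 kcal/mol gives -21.4 kcal/mol, against -21.7 kcal/mol at B3LYP-D3(BJ)/def2-TZVP, a gap of 0.3 kcal/mol, inside the margin.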